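`CO[C:9]1=[CH:7]C[CH:2]=[CH:8]1.N#C[CH:3]=[CH2:6]`

Six atoms carry every change in this step, and at the saddle point they close into a ring: C9, C7, C6, C3, C2 and C8, in the endo arrangement. What has to be known before any number is asked for? The structures. The diene `CO[C:9]1=[CH:7]C[CH:2]=[CH:8]1` is a five-membered carbon ring with a methoxy group on C9. Its partner `N#C[CH:3]=[CH2:6]` has a cyano group on C3 and a methylene end at C6. The whole step is `CO[C:9]1=[CH:7]C[CH:2]=[CH:8]1.N#C[CH:3]=[CH2:6]>>CO[C:9]1=[CH:8][C@@H:2]2C[C@H:7]1[CH2:6][C@@H:3]2C#N`.

Which bonds must change? Two bonds form: C7-C6 forms, and C2-C3 forms. Within the diene, C7-C9 drops to a single bond and C8-C2 drops to a single bond, while C9-C8 rises to a double bond. In the alkene, C6-C3 drops to a single bond. The product `CO[C:9]1=[CH:8][C@@H:2]2C[C@H:7]1[CH2:6][C@@H:3]2C#N` is bicyclic and keeps the methoxy group on C9 and the cyano group on C3.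

Where do the geometries come from? The saddle point and the minima on both sides of it were optimised at B3LYP-D3(BJ)/def2-SVP in the gas phase, and every other level enters as a single point on those structures. A sceptic then has two things to ask. By how much does the barrier differ when another level is taken on the same structures, and which way? And how high is the barrier itself at each level?

An energy means nothing until its convention is fixed: what follows is electronic energy at B3LYP-D3(BJ)/def2-SVP in the gas phase wherever nothing else is named, with each barrier counted from the separated molecules.

Take the three other levels by name, one after another, and ask of each what it does to the barrier. For the Minnesota level, set against B3LYP-D3(BJ)/def2-SVP, M06-2X/6-31G(d)//B3LYP-D3(BJ)/def2-SVP raises the barrier, counted from the separated molecules, by 2.9 kcal/mol, both in electronic energy in the gas phase. Next in line, set against B3LYP-D3(BJ)/def2-SVP, PBE0-D3(BJ)/def2-TZVP//B3LYP-D3(BJ)/def2-SVP moves the barrier, counted from the separated molecules, by 0.5 kcal/mol, which counts as about the same, both in electronic energy in the gas phase. For the range-separated level, set against B3LYP-D3(BJ)/def2-SVP, ωB97X-D/6-311+G(d,p)//B3LYP-D3(BJ)/def2-SVP raises the barrier, counted from the separated molecules, by 5.5 kcal/mol, both in electronic energy in the gas phase.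

With the shifts told, what are the heights themselves? At the geometry's own level the calculation gives a barrier of 6.2 kcal/mol in electronic energy above the separated molecules at B3LYP-D3(BJ)/def2-SVP in the gas phase. The single point that comes next yields a barrier of 9.1 kcal/mol in electronic energy above the separated molecules at M06-2X/6-31G(d)//B3LYP-D3(BJ)/def2-SVP in the gas phase. Then comes a barrier of 6.7 kcal/mol in electronic energy above the separated molecules at PBE0-D3(BJ)/def2-TZVP//B3LYP-D3(BJ)/def2-SVP in the gas phase. The list of barriers closes with a barrier of 11.7 kcal/mol in electronic energy above the separated molecules at ωB97X-D/6-311+G(d,p)//B3LYP-D3(BJ)/def2-SVP in the gas phase.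

What of the energy between the two sides of the step? The optimisation level has a -30.9 kcal/mol reaction energy in electronic energy between the separate, relaxed molecules of the two sides at B3LYP-D3(BJ)/def2-SVP in the gas phase. In the same order of levels, the computed values are a -36.9 kcal/mol reaction energy in electronic energy between the separate, relaxed molecules of the two sides at M06-2X/6-31G(d)//B3LYP-D3(BJ)/def2-SVP in the gas phase, then a -36.1 kcal/mol reaction energy in electronic energy between the separate, relaxed molecules of the two sides at PBE0-D3(BJ)/def2-TZVP//B3LYP-D3(BJ)/def2-SVP in the gas phase. The remaining single point has a -33.9 kcal/mol reaction energy in electronic energy between the separate, relaxed molecules of the two sides at ωB97X-D/6-311+G(d,p)//B3LYP-D3(BJ)/def2-SVP in the gas phase.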